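`CCC/[CH:1]=[CH:4]/[C:5](C)=[N+:3]=[N-:7]`

A propyl group sits on C1 and a methyl group on C5, and C5 also bears the two nitrogens N3 and N7, in the step `CCC/[CH:1]=[CH:4]/[C:5](C)=[N+:3]=[N-:7]>>CCC[C@H:1]1[CH:4]=[C:5](C)[N:3]=[N:7]1`. As drawn, from left to right, this step is a 1,5-electrocyclisation of a vinyldiazo compound to a 3H-pyrazole. The reactant is an open chain of the atoms C1, C4, C5, N3 and N7, with a trans double bond between C1 and C4, a formal positive charge on the inner nitrogen N3 and a formal negative charge on the terminal nitrogen N7. The product is a neutral ring of five atoms, with those same atoms as its members. The one new bond is C1-N7, which joins the two ends of the chain and closes the ring. No bond between labelled atoms is gone as drawn. C1-C4 drops to a single bond, C4-C5 rises to a double bond, and C5-N3 drops to a single bond. C1 is a stereocentre in the product, drawn with one configuration, and carries the propyl group beside the new bond. Each reaction energy is the difference between the reactant and the product, each at its lowest located minimum: what the product side has, less what the reactant side has; the class is one in which one molecule becomes another; the level is B3LYP-D3(BJ)/def2-SVP in the gas phase, for geometries and harmonic frequencies too; free energies are for ideal gases at 298.15 K, each species at 1 atm; the entropy term of a correction is minus that temperature times the change of entropy, so a loss of entropy gives it a plus sign. A correction of +2.2 kcal/mol leads from this step's reaction energy of -7.6 kcal/mol in electronic energy to -5.4 kcal/mol in free energy. As many molecules come out as went in, so free motion is neither won nor lost to speak of: the entropy term alone comes to +1.8 kcal/mol; what is left of the correction, +0.4 kcal/mol, is zero-point energy and thermal enthalpy. Across all classes, over 17,607 computed steps in which one molecule becomes another (none larger than 26 non-hydrogen atoms), the corrections have their median at +0.1 kcal/mol; -1.6 kcal/mol to +3.1 kcal/mol holds four in five; where no class is known, the rule by the count of molecules adds nothing to the electronic reaction energy; keep a margin of 3.0 kcal/mol. The 99 steps counted for this class have their median correction at +1.8 kcal/mol, and four in five of the corrections lie between +1.0 kcal/mol and +2.4 kcal/mol; this step lies inside that range. The class's own rule puts the reaction energy in free energy of a further step of the class at its electronic reaction energy plus 1.8 kcal/mol, margin 0.8 kcal/mol (how far that range reaches from its median: at least four in five of the counted steps stay within that margin); it is the correction's spread that the margin measures: how accurate the reaction energy is at this level is another matter. Worked on this step, the rule by the count of molecules keeps -7.6 kcal/mol; the calculation has -5.4 kcal/mol; the two lie 2.2 kcal/mol apart, inside the count's margin of 3.0 kcal/mol. With the class known, -7.6 kcal/mol plus 1.8 kcal/mol comes to -5.8 kcal/mol, which leaves 0.4 kcal/mol to the computed -5.4 kcal/mol, inside the class's margin of 0.8 kcal/mol; the nearer estimate is the class's. For steps of this kind the more reliable ωB97M-V/def2-TZVP puts the electronic reaction energy about 7 kcal/mol lower than B3LYP-D3(BJ)/def2-SVP does, which would make it about -15 kcal/mol for this step.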